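What happens in the step `C1CC1/[CH:5]=[S+:3]/[O-:8].FC(F)(F)[C:2]#[CH:4]>>FC(F)(F)[C:2]1=[CH:4][C@@H:5](C2CC2)[S:3][O:8]1`, where does its transition state lie, and how high is the barrier?

In the drawn structures a cyclopropyl ring sits on C5, and C5 is double-bonded to S3. S3 carries the formal positive charge, and O8, bonded to S3, carries the formal negative charge. On the other side C2 bears the trifluoromethyl group, C4 bears a hydrogen, and a triple bond joins the two. The step drawn here, read from left to right, is a 1,3-dipolar cycloaddition of a sulfine (a thiocarbonyl oxide) to an alkyne. Partner A is `[O-:8]/[S+:3]=[CH:5]/C1CC1`, which bears S3, C5 and O8, and partner B is `[CH:4]#[C:2]C(F)(F)F`, which bears C2 and C4.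

Two bonds have to form, C5-C4 and O8-C2. C5-S3 drops to a single bond and C4-C2 drops to a double bond. The new ring of the product has five atoms. It runs O8, S3, C5, C4, C2 and back to O8.

From these structures one would expect the trifluoromethyl group to polarise the triple bond so that C4 would be the electrophilic end. The forecaster reasoned that C5 would be the more nucleophilic end of the sulfine and that O8 would be the harder end. On this reading C5-C4 should be clearly the more developed bond at the transition state, with O8-C2 lagging and still long. The forecaster reasoned that uniting two molecules into one would add an entropic penalty to the electronic barrier.

Now the transition state. There the reacting atoms form a ring of five atoms. The path has a single stage, and the saddle point has a single imaginary frequency of 436i cm-1. The optimised structure has lengths of 2.27 Å for C5-C4 and 2.09 Å for O8-C2 at the transition state. The path ends with C5-C4 at 1.51 Å at the product end of the path and O8-C2 at 1.35 Å. The blind forecast of 2.15 Å for C5-C4 at the transition state was 0.12 Å too short, which counts as a hit. The forecast of 2.50 Å for O8-C2 was 0.41 Å too long.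

Charges are IAO charges and bond orders are Wiberg bond orders in the IAO basis, at B3LYP-D3(BJ)/def2-SVP. How far have the new bonds come by this point? The bond order of C5-C4 at the transition state, 0.32, and that of O8-C2, 0.30, are about the same. C5-C4 has made 31% of its change in bond order at the transition state, and O8-C2 has made 27% of its change in bond order. On average the two forming bonds stand at 29% of their change in bond order, and the transition state is early. For the pair of forming bonds the calculation has a synchronicity of 0.93 at the transition state. The blind forecast that C5-C4 would be further along than O8-C2 at the transition state stays open: the calculation does not settle it.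

Which partner gives up electrons on the way there? Partner A has given up 0.05 e of charge at the transition state, and partner B has taken up 0.05 e of charge at the transition state. Among the frontier orbitals, the gap from the HOMO of partner B to the LUMO of partner A at B3LYP-D3(BJ)/def2-SVP, 6.9 eV, is larger than the gap from the HOMO of partner A to the LUMO of partner B at B3LYP-D3(BJ)/def2-SVP, 6.2 eV.

Now the energies. Energies are given in free energy (low modes after Grimme, 1 M) at ωB97M-V/def2-TZVP//B3LYP-D3(BJ)/def2-SVP in the gas phase, unless something else is named, and a barrier is counted from the separated molecules. What does it cost to bend each partner into shape? The electronic distortion energy of partner A at B3LYP-D3(BJ)/def2-SVP in the gas phase, 11.3 kcal/mol, is larger than that of partner B, 9.9 kcal/mol. The 11.3 kcal/mol of electronic energy to distort partner A, the 9.9 kcal/mol of electronic energy to distort partner B and the electronic interaction energy of -11.6 kcal/mol between them add up to the barrier of 9.6 kcal/mol in electronic energy above the separated molecules at B3LYP-D3(BJ)/def2-SVP in the gas phase.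

The step as drawn faces a 30.9 kcal/mol barrier in free energy (low modes after Grimme, 1 M) above the separated molecules at ωB97M-V/def2-TZVP//B3LYP-D3(BJ)/def2-SVP in the gas phase. The blind forecast of 25.0 kcal/mol for the barrier in free energy (low modes after Grimme, 1 M) above the separated molecules at ωB97M-V/def2-TZVP//B3LYP-D3(BJ)/def2-SVP in the gas phase was 5.9 kcal/mol too low. Past the saddle point comes a reaction energy in free energy (low modes after Grimme, 1 M) between the separate, relaxed molecules of the two sides at ωB97M-V/def2-TZVP//B3LYP-D3(BJ)/def2-SVP in the gas phase that comes to -40.7 kcal/mol.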